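Reading `C[C:3]#[N+:2][O-:8].COc1ccc(C[C:7]#[CH:9])cc1>>COc1ccc(C[c:7]2[o:8][n:2][c:3](C)[cH:9]2)cc1`, the bonds to make are C3-C9 and O8-C7, and the bonds to give up are the triple bonds C3-N2 and C9-C7. The step drawn here, read from left to right, is a 1,3-dipolar cycloaddition of a nitrile oxide to an alkyne. The left-hand molecule is acetonitrile oxide: a methyl group on C3, a triple bond from C3 to N2, and O8 on N2. In the drawing N2 carries a formal positive charge and O8 a formal negative one. The right-hand molecule is a terminal alkyne. Its end carbon C9 carries one hydrogen, and its inner carbon C7 carries a methylene group. That methylene links the alkyne to a benzene ring, and a methoxy group stands para to the methylene on that ring. The product side is one neutral molecule, an isoxazole, with no formal charges left on N2 or O8. Its five-membered ring runs O8, N2, C3, C9, C7 and closes back on O8. C3-C9 is the new carbon-carbon bond, joining the carbon with the methyl group to the alkyne carbon with the hydrogen. O8-C7 is the new carbon-oxygen bond, joining the oxygen to the alkyne carbon with the methylene group. In the product the atom pairs of C3-N2 and C9-C7 both stand as bonds of the ring. All energies are electronic energies in the gas phase; a reaction energy is the difference between the separate, relaxed molecules of the two sides; one set of geometries, optimised at B3LYP-D3(BJ)/def2-SVP, serves both levels. This step's reaction energy reads -83.1 kcal/mol at B3LYP-D3(BJ)/def2-SVP and -86.5 kcal/mol at ωB97M-V/def2-TZVP: the reaction energy shifts by -3.4 kcal/mol. Among the 231 steps counted for this class, shifts run from -4.5 kcal/mol to -2.6 kcal/mol in eight cases of ten, with a median of -3.5 kcal/mol; among those counted, this step lies inside that span. On a further step of the class, the class's rule gives its reaction energy at ωB97M-V/def2-TZVP as the one at B3LYP-D3(BJ)/def2-SVP less 3.5 kcal/mol, usually to within 1.0 kcal/mol (how far the span above reaches from its median); it is the shift's spread that the margin measures: how near either level comes to the true value is another matter. This step by the rule: -83.1 kcal/mol less 3.5 kcal/mol comes to -86.6 kcal/mol; the value computed at ωB97M-V/def2-TZVP is -86.5 kcal/mol, 0.1 kcal/mol away, inside the margin.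

How often such an estimate holds was counted on some computed cases of the class; for further cases it may hold less often.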